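`CC1(C)C[C@H:9]2[N:8]=[N:7][C@@H:1]1[CH:3]=[N:2]2>>CC1(C)C[CH:9]=[N:2][CH:3]=[CH:1]1.[N:7]#[N:8]`

`CS[C@]1(C)C[C@H:9]2[N:8]=[N:7][C@@H:1]1[CH:3]=[N:2]2>>CS[C@]1(C)C[CH:9]=[N:2][CH:3]=[CH:1]1.[N:7]#[N:8]`

One class holds both reactions shown: taken from left to right as drawn, either one is a retro-Diels-Alder loss of dinitrogen from the bridged adduct of an azine and an alkene or allene.

One group separates these two structures: the quaternary ring carbon of the methyl member carries two methyl groups, and the same carbon of the methylthio member carries one methyl group and one methylthio group, attached through sulfur. On the left-hand side of each reaction stands a single bridged molecule. Its bridgehead carbons, C1 and C9, are linked by three bridges of two atoms each: one is N7 and N8, one is C3 and N2, and one is the quaternary carbon and a methylene carbon. On the right-hand side stand two molecules: dinitrogen and a ring of six atoms with one nitrogen in it. In both reactions, C1-N7 and N8-C9 break. N7 and N8 end up as dinitrogen, where N7-N8 is a triple bond. In the ring on the right, C1-C3 rises to a double bond, C9-N2 rises to a double bond, and N2-C3 drops to a single bond. The changed group sits on the quaternary carbon, which is bonded to C1 on both sides, so the group stands next to an atom whose bonds change. On the way round the ring to C9, the methylene carbon lies between the quaternary carbon and C9.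

Neither the kind of energy nor the medium changes: each number is an electronic reaction energy in the gas phase; either member's reaction energy is a difference between the separate, relaxed molecules of the two sides: right-hand side less left-hand side; lower means further towards the negative; at 1.0 kcal/mol or less apart, two reaction energies are too close to call; structures are not part of the comparison: reactants and products are those optimised at B3LYP-D3(BJ)/def2-SVP for both levels.

The methyl member has a reaction energy of -35.9 kcal/mol at M06-2X/def2-TZVP, the methylthio member one of -39.4 kcal/mol; the methylthio member's reaction energy is the lower of the two, by 3.5 kcal/mol.

The methyl member's reaction energy at ωB97M-V/def2-TZVP amounts to -34.0 kcal/mol, the methylthio member's to -36.7 kcal/mol; the difference comes to 2.7 kcal/mol, and the lower value belongs to the methylthio member.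

Run the methylthio member's reaction forwards and the methyl member's backwards, on paper: the energy of that exchange is the methylthio member's reaction energy less the methyl member's.

The step from M06-2X/def2-TZVP to ωB97M-V/def2-TZVP changes the reaction energy of the methyl member by +1.9 kcal/mol and that of the methylthio member by +2.7 kcal/mol; the difference reads -3.5 kcal/mol at M06-2X/def2-TZVP and -2.7 kcal/mol at ωB97M-V/def2-TZVP and so changes by 0.8 kcal/mol.

For this class the count runs over 416 pairs, which draw on 385 reactions: the median shift of a reaction energy is 2.0 kcal/mol in size, the median change of a difference 0.2 kcal/mol; eight in ten differences change by 0.3 kcal/mol or less; a lower member is named at M06-2X/def2-TZVP in 201 pairs; at ωB97M-V/def2-TZVP that member stays lower in 183, gives way in none, and the call is too close in 18; this pair was itself counted for the class.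

In the case of one more pair from this class, take the difference at ωB97M-V/def2-TZVP to be its value at M06-2X/def2-TZVP: within 0.3 kcal/mol of that value eight times out of ten; in 183 of the 201 ranked pairs the lower member stays the same; a difference changes by 0.2 kcal/mol in the median, a reaction energy on its own shifts by 2.0 kcal/mol: at least twice as much; the counts compare one setting with the other and give no verdict on either level.

Held against that rule, this pair's difference changes by 0.8 kcal/mol, outside the rule's 0.3 kcal/mol; the ranking is the same both times: the methylthio member lies lower at M06-2X/def2-TZVP and at ωB97M-V/def2-TZVP.

How often such an estimate holds was counted on some computed cases of the class; for further cases it may hold less often.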